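`Cl[C:1]1=[CH:4]CC[CH:7]=[CH:8]1.O=[N+]([O-])[C:5]#[C:2]C(F)(F)F>>O=[N+]([O-])[C:5]1=[C:2](C(F)(F)F)[C@@H:4]2CC[C@H:7]1[CH:8]=[C:1]2Cl`

`N#C[C:1]1=[CH:4]CC[CH:7]=[CH:8]1.O=[N+]([O-])[C:5]#[C:2]C(F)(F)F>>N#C[C:1]1=[CH:8][C@@H:7]2CC[C@H:4]1[C:2](C(F)(F)F)=[C:5]2[N+](=O)[O-]`

The two reactions drawn here belong to one class: read from left to right, each is a Diels-Alder reaction with an alkyne as the dienophile.

The single change between the two structures is the group on C1: a chlorine atom in the chloro member, a cyano group in the cyano member. The rest of the drawing is identical. The diene in each member is a six-membered carbon ring with double bonds C4-C1 and C8-C7, linked through the single bond C1-C8, and two methylene carbons complete the ring between C4 and C7. The dienophile is the same alkyne in both members: C2 and C5 share the triple bond, C5 carries a nitro group and C2 carries a trifluoromethyl group.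

In both members two bonds form, C4-C2 and C7-C5, and none breaks. C4-C1 and C8-C7 each drop to a single bond, C1-C8 rises to a double bond, and C2-C5 goes from a triple bond to a double bond.

The changed group sits on C1, a carbon inside the diene that forms no new bond. C1 is directly bonded to C4, one of the two diene carbons that does form a new bond. Each product is a bicyclic compound with bridgehead carbons C4 and C7, linked by three bridges of two carbons each: the two methylene carbons, C1 with C8, and C2 with C5.

Electronic energy and the gas phase apply to every barrier here; a gap is called only where it is larger than 1.0 kcal/mol; one set of geometries, from B3LYP-D3(BJ)/def2-SVP, serves both levels; both members' barriers are counted from the separated molecules.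

The barriers at M06-2X/def2-TZVP are 7.3 kcal/mol for the chloro member and 9.4 kcal/mol for the cyano member; between the two lies a gap of 2.1 kcal/mol, the chloro member being the lower.

The chloro member's barrier stands at 7.8 kcal/mol and the cyano member's at 9.5 kcal/mol at ωB97M-V/def2-TZVP; the chloro member's is the lower by 1.7 kcal/mol.

The chloro member's barrier moves by +0.5 kcal/mol from M06-2X/def2-TZVP to ωB97M-V/def2-TZVP, the cyano member's by +0.1 kcal/mol; the cyano member's barrier less the chloro member's makes a gap of +2.1 kcal/mol before the change and of +1.7 kcal/mol after, a move of 0.4 kcal/mol.

Across 107 counted pairs of 150 reactions in this class, barriers move by 0.3 kcal/mol in the median, gaps by 0.2 kcal/mol, each taken without its sign; in eight of ten pairs the gap moves by 0.3 kcal/mol at most; 65 of the pairs have a gap that is called at M06-2X/def2-TZVP: at ωB97M-V/def2-TZVP the order is kept in 62 of these, turned round in none and too close to call in 3; this pair is one of those counted.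

For a further pair of this class, the estimate of the gap at ωB97M-V/def2-TZVP is the gap at M06-2X/def2-TZVP, to within 0.3 kcal/mol in eight cases of ten; against a gap's 0.2 kcal/mol, a barrier's own median move is 0.3 kcal/mol: more, but not twice as much; the 0.3 kcal/mol comes from the spread of the gaps' moves and says nothing of the error of either level.

This pair's own move of the gap, 0.4 kcal/mol, lies beyond the 0.3 kcal/mol that covers eight cases of ten; the order of the two holds, with the chloro member the lower at M06-2X/def2-TZVP as at ωB97M-V/def2-TZVP.

How often such an estimate holds was counted on some computed cases of the class; for further cases it may hold less often.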